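`C[C:5]1=[C:8](C2CCC2)[CH2:4]O[CH2:7]1`

The two reacting carbons, C4 and C7, each lose one of their hydrogens, H4 from C4 and H7 from C7, and both are bonded to the ring oxygen. Next to C4 stands C8, which bears the cyclobutyl group; next to C7 stands C5, which bears the methyl group. C5 and C8 are joined by the ring's double bond. The step as drawn is `C[C:5]1=[C:8](C2CCC2)[CH2:4]O[CH2:7]1>>C[c:5]1[c:8](C2CCC2)[cH:4]o[cH:7]1.[H][H]`.

As drawn, from left to right, this step is a loss of dihydrogen from a five-membered ring (a 1,4-elimination across the ring).

By bond order is meant the Wiberg bond order in the IAO basis. H4-C4 and C7-H7 break, and H4-H7 forms. C4-C8 and C5-C7 gain double-bond character, and C8-C5 drops to a single bond.

What should happen, going by these structures? The forecaster reasoned that a single hydrogen atom could not leave and linger on this path. It expected one stage through one transition state. It judged that the methyl and cyclobutyl groups would favour neither C4 nor C7 decisively. The ring oxygen was thought to sit evenly between the two carbons and to bias neither side. It expected the two carbon-hydrogen bonds to break in step. The forecaster reasoned that two strong carbon-hydrogen bonds would have to be paid for before the hydrogen-hydrogen bond was gained. It thought the ring would hold the two hydrogens apart at poor angles. From these costs it expected a transition state roughly midway along the path, and it guessed a figure for the barrier.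

Now to the path itself. The setting, unless another is named: electronic energy, B3LYP-D3(BJ)/def2-SVP, the gas phase, with a barrier measured from the minimum at the reactant end of the path. The atoms to watch are H4 and H7, held on C4 and C7. Once 2% of the stretch of the path in which the bonds change lies behind, the electronic energy at B3LYP-D3(BJ)/def2-SVP in the gas phase has come to 22.5 kcal/mol above the minimum at the reactant end of the path; H4-H7 measures 1.67 Å (bond order 0.04), H4-C4 measures 1.17 Å (0.87), C7-H7 measures 1.17 Å (0.87).

Where along the stretch does the transition state lie? The transition state is reached at 37% of the stretch of the path in which the bonds change. The blind forecast that the transition state would be central holds: early or late is judged here by the bond orders: on average the three forming and breaking bonds have come 48% of their way at the transition state (early under 40%, late over 60%), which makes it central; the place on the way, in per cent of the stretch, is a second measure.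

What is the height of that saddle point? The calculation gives a barrier that comes to 54.7 kcal/mol in electronic energy above the minimum at the reactant end of the path at ωB97M-V/def2-TZVP//B3LYP-D3(BJ)/def2-SVP in the gas phase. On the path's own level, the climb comes out as a barrier that comes to 51.8 kcal/mol in electronic energy above the minimum at the reactant end of the path at B3LYP-D3(BJ)/def2-SVP in the gas phase. The blind forecast of 52.0 kcal/mol for the barrier in electronic energy above the minimum at the reactant end of the path at B3LYP-D3(BJ)/def2-SVP in the gas phase came out 0.2 kcal/mol too high, which counts as a hit.

Do C7-H7 and H4-C4 change together or one after the other? The blind forecast that the two bonds would change together along the path holds: along the path C7-H7 and H4-C4 change together. At the saddle point, C7-H7 and H4-C4 are about equally far along at the transition state. For the two carbon-hydrogen bonds, H4-C4 reaches half of its change at 37% of the stretch of the path in which the bonds change, and C7-H7 reaches half of its change at 37% of that stretch. For the forming bond, H4-H7 reaches half of its change at 41% of that stretch.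

How many stages does the path run through? The blind forecast that the path would run in one stage holds: along the path the bonds change in one stage.

The bonds to look at once more are H4-H7, H4-C4 and C7-H7. Once 96% of the stretch of the path in which the bonds change lies behind, the electronic energy at B3LYP-D3(BJ)/def2-SVP in the gas phase has come to 25.9 kcal/mol above the minimum at the reactant end of the path; H4-H7 measures 0.77 Å (bond order 0.93), H4-C4 measures 2.11 Å (0.05), C7-H7 measures 2.11 Å (0.05). The point at 96% of that stretch is not the path's end: its energy stands 13.1 kcal/mol above the minimum at the product end of the path. The step carries a reaction energy of 12.8 kcal/mol in electronic energy between the minima at the two ends of the path at B3LYP-D3(BJ)/def2-SVP in the gas phase.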